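`[H]/N=[C:8](\C)[CH2:5][C@@H:2](N)[OH:6]`

The bonds that have to be made and broken among C2, C5, C8 and O6 stand in the labelled reaction `[H]/N=[C:8](\C)[CH2:5][C@@H:2](N)[OH:6]>>N[CH:2]=[CH2:5].[H]/N=[C:8](\C)[OH:6]`. The class of this step gathers steps that start from one molecule, drawn from two public data sets and recomputed alike, in each of which, as here, a carbon-oxygen bond forms, a carbon-carbon bond breaks, a carbon-oxygen bond breaks and a carbon-carbon single bond becomes a double bond. The class takes in which changing bonds share an atom and leaves out all else in a structure; in size the members go up to 10 non-hydrogen atoms. The reactant `[H]/N=[C:8](\C)[CH2:5][C@@H:2](N)[OH:6]` is one open chain of four carbons, with a methyl group at one end and C2 at the other. C2 is a stereocentre and carries an amino group, the hydroxyl oxygen O6 and one hydrogen. C5 is a methylene group joining C2 to C8. C8 carries the methyl group and a double bond to an imine nitrogen, which bears one hydrogen. Along the chain, O6 stands three bonds from C8. In the same step, C8-O6 forms, C2-O6 breaks and C5-C8 breaks, and O6 passes from C2 to C8 with its hydrogen. At the saddle point, the reacting atoms form a ring of four atoms: C2, C5, C8 and O6. The chain comes apart into two molecules. In `[CH2:5]=[CH:2]N`, C2-C5 rises to a double bond; C2 bears the amino group and one hydrogen, and C5 bears two hydrogens. In `[H]/N=[C:8](\C)[OH:6]`, the new C8-O6 bond gives C8 a hydroxyl group beside the methyl group and the imine nitrogen. Electronic energies in the gas phase, barriers from the minimum at the reactant end of the path; both levels on geometries from B3LYP-D3(BJ)/def2-SVP. From B3LYP/def2-SVP to B3LYP-D3(BJ)/def2-SVP this step's barrier goes from 68.9 kcal/mol to 68.6 kcal/mol: by -0.3 kcal/mol. That move has a median of -0.1 kcal/mol in its class (343 steps computed alike) and runs from -0.8 kcal/mol to +0.4 kcal/mol in eight of ten: this step lies inside that span. A small median move, -0.1 kcal/mol: the allowance is what to mind; for a next step of this class computed alike, add the class's median to its barrier at B3LYP/def2-SVP and allow 0.7 kcal/mol either way for the barrier at B3LYP-D3(BJ)/def2-SVP: eight of ten or more of the counted steps lay inside. Left as it stands, this step's 68.9 kcal/mol at B3LYP/def2-SVP lies 0.3 kcal/mol from its barrier at B3LYP-D3(BJ)/def2-SVP; once the median is added the distance is 0.2 kcal/mol (the sum: 68.8 kcal/mol): within the allowance. The 343 steps counted include this step.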